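Look at what is drawn: `CO/[CH:3]=[CH:9]\[CH:7]=[CH2:8].c1coc([CH:5]=[O:2])n1>>CO[C@@H:3]1[CH:9]=[CH:7][CH2:8][C@H:5](c2ncco2)[O:2]1`. On the left stands the diene `[CH2:8]=[CH:7]/[CH:9]=[CH:3]\OC` beside the aldehyde `[O:2]=[CH:5]c1ncco1`. C3 carries the methoxy group, C5 carries the oxazole ring, and C8 is a bare methylene end. Does the group sit on a reacting atom? Yes: C3-O2 forms in this reaction, and C8-C5 forms at the other end of the diene. Read the drawing on and you see C7-C9 rise to a double bond, while C8-C7, C9-C3 and C5-O2 each drop to a single bond. The product `CO[C@@H:3]1[CH:9]=[CH:7][CH2:8][C@H:5](c2ncco2)[O:2]1` is a ring of six atoms with the methoxy group on C3, next to O2. Now the change: in `[CH2:8]=[CH:7]/[CH:9]=[CH:3]\Cl` a chlorine stands on C3 in place of the methoxy group, and the aldehyde stays as it was.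

What might one expect from the drawings alone? The forecaster reasoned that the aldehyde would be the electron-poor partner and that the diene would push density from C8 toward C5. It reasoned that a methoxy group on C3 would be a strong donor and would concentrate density at C8. It expected chlorine to donate much more weakly and to withdraw inductively. The forecaster concluded that the methoxy member should have the clearly lower barrier. It judged that the gap would be the usual one for exchanging a weak donor for a strong one on a diene terminus.

Energies are given in electronic energy at ωB97M-V/def2-TZVP//B3LYP-D3(BJ)/def2-SVP in the gas phase and a barrier is counted from the separated molecules, unless something else is named. The members are compared by their exo transition states, and the endo ones are left out. First, the ordering of the two members: the blind forecast that the methoxy member would have the lower barrier holds: the barrier in electronic energy above the separated molecules at ωB97M-V/def2-TZVP//B3LYP-D3(BJ)/def2-SVP in the gas phase for the chloro member, 29.9 kcal/mol, is higher than that for the methoxy member, 18.1 kcal/mol. The blind forecast of 4.0 kcal/mol for the gap by which the methoxy member would lie below the other, both barriers taken in electronic energy above the separated molecules at ωB97M-V/def2-TZVP//B3LYP-D3(BJ)/def2-SVP in the gas phase, came out 7.8 kcal/mol too small. Swap the methoxy group for chlorine on C3 and the barrier in electronic energy above the separated molecules at ωB97M-V/def2-TZVP//B3LYP-D3(BJ)/def2-SVP in the gas phase of the chloro member lies 11.8 kcal/mol above that of the methoxy member.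

Now you turn to the two transition states. By bond order is meant the Wiberg bond order in the IAO basis, at B3LYP-D3(BJ)/def2-SVP. Which bonds do you ask about? Start with C3-O2, which closes on the atom that carries the group, then go to C8-C5 at the other end of the diene. How far has each come in each member? The two members are about the same in the mean share of their change in bond order that the two forming bonds have made, the share of its change in bond order that C8-C5 has made and the share of its change in bond order that C3-O2 has made, all at the transition state. How evenly do the bonds change? The synchronicity at the transition state of the chloro member, 0.93, is larger than that at the transition state of the methoxy member, 0.82. And where on the path do these saddle points sit? The transition state is early in both members. Where does the step end? The reaction energy in electronic energy between the separate, relaxed molecules of the two sides at ωB97M-V/def2-TZVP//B3LYP-D3(BJ)/def2-SVP in the gas phase for the chloro member, -31.5 kcal/mol, is higher than that for the methoxy member, -33.8 kcal/mol. Last, a second pair of barriers: the barrier in electronic energy above the separated molecules at B3LYP-D3(BJ)/def2-SVP in the gas phase for the chloro member, 24.6 kcal/mol, is higher than that for the methoxy member, 12.2 kcal/mol.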